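Which bonds must be made and broken in `COB(OC)[C@@H:1]1[O:9][O:2][O:4][C@H:8]1C>>C[CH:8]=[O:4].COB(OC)/[CH:1]=[O+:9]\[O-:2]`?

The step drawn here, read from left to right, is a cycloreversion of a primary ozonide to a carbonyl oxide and a carbonyl compound.

Two bonds break, C1-C8 and O2-O4, and each of them is a bond of the ring. The two carbon-oxygen bonds that change are taken up below.

What does the reactant hold? It is a five-membered ring of C1, O9, O2, O4 and C8, with the three oxygens in an unbroken chain and the two carbons joined to each other. C1 bears a hydrogen and a dimethoxyboryl group, whose boron carries two methoxy groups. C8 bears a hydrogen and a methyl group.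

What is new in the products? The ring is gone, and two molecules stand in its place. C8 and O4 make up acetaldehyde, `C[CH:8]=[O:4]`, where the O4-C8 bond rises to a double bond. C1, O9 and O2 make up the carbonyl oxide `COB(/[CH:1]=[O+:9]\[O-:2])OC`, where the C1-O9 bond rises to a double bond. O9 carries a positive formal charge and O2 a negative one.

The geometries come from B3LYP-D3(BJ)/def2-SVP; the barriers, electronic energies in the gas phase, count from the reactant at its lowest located minimum.

The barrier of this step: 15.2 kcal/mol at B3LYP-D3(BJ)/def2-SVP; 16.0 kcal/mol at B3LYP-D3(BJ)/def2-TZVP; the move, +0.8 kcal/mol.

Of its class 31 steps are computed alike: for them that move has a median of +0.5 kcal/mol, and eight of ten lie between -0.2 kcal/mol and +1.3 kcal/mol: this step lies inside that span.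

The class's median move is small, +0.5 kcal/mol, so it is the allowance that counts; for a next step computed alike expect the barrier at B3LYP-D3(BJ)/def2-TZVP within 0.8 kcal/mol of its barrier at B3LYP-D3(BJ)/def2-SVP plus the class's median: in the class itself that held for eight of ten or more of the steps.

With nothing added this step's barrier at B3LYP-D3(BJ)/def2-SVP lies 0.8 kcal/mol from the one at B3LYP-D3(BJ)/def2-TZVP; the class's median brings it to 15.7 kcal/mol, which is 0.3 kcal/mol off: within the allowance.

This step is one of the 31 steps counted.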